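Bonds to settle, reading `C[N:3]([SiH3:4])[C:7](c1ccc(C#N)cc1)=[O:2]>>C/[N:3]=[C:7](\c1ccc(C#N)cc1)[O:2][SiH3:4]`: Si4-O2 has to be made and Si4-N3 has to be broken. As drawn, from left to right, this step is a 1,3-shift of a silyl group from nitrogen to oxygen. The reactant, `C[N:3]([SiH3:4])[C:7](=[O:2])c1ccc(C#N)cc1`, is an amide whose nitrogen N3 carries three groups: a methyl group, the silyl group and the carbonyl carbon C7. The silyl group is Si4 with three hydrogens on it, and N3 is the one other atom bonded to Si4. C7 is double-bonded to O2 and single-bonded to N3 and to a benzene ring. That ring has a cyano group para to C7. O2 is bonded to C7 alone in the reactant. N3 and O2 are both bonded to C7, and that one atom lies between the two atoms that share the silyl group's story. In the product, `C/[N:3]=[C:7](/[O:2][SiH3:4])c1ccc(C#N)cc1`, Si4-O2 is the new bond, N3-C7 rises to a double bond and C7-O2 drops to a single bond. N3 now bears the methyl group and C7, and O2 now bears C7 and Si4. Counted from the reactant at its lowest located minimum: electronic energies, gas phase, geometries from B3LYP-D3(BJ)/def2-SVP throughout. At B3LYP-D3(BJ)/def2-SVP this step's barrier is 12.4 kcal/mol, at B3LYP-D3(BJ)/def2-TZVP 11.9 kcal/mol: a move by -0.5 kcal/mol. In its class, 185 steps computed alike, the same change comes to -0.5 kcal/mol in the median and to between -0.9 kcal/mol and -0.2 kcal/mol in eight of ten: this step lies inside that span. For a next step computed alike expect the barrier at B3LYP-D3(BJ)/def2-TZVP within 0.4 kcal/mol of its barrier at B3LYP-D3(BJ)/def2-SVP plus the class's median: in the class itself that held for eight of ten or more of the steps. If nothing is added, this step's barrier at B3LYP-D3(BJ)/def2-SVP is 0.5 kcal/mol off the one at B3LYP-D3(BJ)/def2-TZVP; adding the median gives 11.9 kcal/mol and leaves 0.0 kcal/mol: within the allowance. The 185 steps counted include this step.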